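How high is the barrier for the step below, in which a naphthyl arm meets a rhodium centre? `[Rh+2:6]<-1<-2<-3<-4([O:5]C(=[O:2])C)(<-[n:3]5c(-c6ccc7c(cccc7)[cH:4]6)c6cc([nH]c6cc5)C(O)(C)C)<-[cH]5[cH]1[cH-]4[cH]2[cH]53>>[Rh+2:6]<-1<-2<-3<-4<-5(<-[cH]6[cH]4[cH]3[cH]2[cH-]61)([c:4]1c(ccc2ccccc21)-c1[n:3]5ccc2c1cc(C(C)(C)O)[nH]2)<-[O:5]=C([OH:2])C` What happens here is a carbon-hydrogen cleavage at rhodium in which a bound carboxylate takes the hydrogen. As drawn, Rh6-C4 and H4-O2 form, and C4-H4 breaks. Both energies and geometries were taken from OrbMol v2, a neural network potential. The ligands on Rh6 at the start include cyclopentadienyl and acetate. The substrate sits on the metal through the ring nitrogen N3, in a pyridine ring fused to a pyrrole ring that carries a tertiary alcohol group. The ring carbon beside N3 holds the naphthyl group, and C4 of that group lies beside a ring fusion. Acetate holds Rh6 through O5, and O2 is its carbonyl oxygen. Though it is not drawn, at the start C4 is in contact with Rh6. The start is the form with one carboxylate arm free, and the cost of getting there from the chelate is not counted. The complex is a cation with one charge, taken without a counterion.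

The forecaster saw the drawing, the kind of step and a note on the starting form, and no number. It reasoned that a cationic rhodium centre carrying an unsubstituted cyclopentadienyl ring was electrophilic and little crowded by that ring, and that N3 anchored the substrate, with much of the cost of bringing the arene to the metal already paid in the starting form. It saw O2 well placed to take H4 in an easy, acetate-assisted proton shift from an already acidified carbon, and it judged the barrier modest. It added some cost for the naphthyl ring, as closing the metallacycle forced the biaryl axis towards planarity and pressed the fused ring beside C4 against the cyclopentadienyl and acetate groups. The product, it reasoned, gained a strong Rh6-C4 bond and kept acetic acid on the metal through its carbonyl oxygen, but it lost the anionic acetate donor and gained ring strain, and the cation in the gas phase preferred its charge kept close to the metal, which made the step only mildly downhill. At the saddle point it pictured the metal-carbon bond as almost formed and the carbon-hydrogen bond as clearly stretched, with the proton not yet past halfway.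

OrbMol v2 imitates ωB97M-V/def2-TZVPD, and a small network trained at this level on like steps corrected the electronic energies. Zero-point energy is left out of the electronic energies, while a hydrogen moves in this step. Gas-phase electronic energy is meant, measured from the starting form. The computation shows a barrier that comes to 9.2 kcal/mol. One initial conformer lies behind the barrier. The guess for the barrier, 11.0 kcal/mol, was 1.8 kcal/mol too high. Counted from the start, the final form is 6.5 kcal/mol lower. For the end minus the start the forecast was -4.0 kcal/mol, 2.5 kcal/mol too high. The end form faces a return barrier of 15.7 kcal/mol.

The geometry follows the atoms that change partners. Rh6-C4 reads 2.17 Å at the saddle, against 2.46 Å at the start and 2.03 Å at the end. On Rh6-C4 in the transition structure the forecaster offered 2.15 Å, which is 0.02 Å too short. C4-H4 is 1.08 Å at the start and 1.32 Å in the transition state. For C4-H4 in the transition structure the forecast came to 1.36 Å, 0.04 Å too long. At the transition state H4-O2 is 1.33 Å, at the end 0.98 Å. At the transition state the angle C4-H4-O2 comes to 170°. The remaining contacts at the metal complete the picture. At the transition state Rh6-O5 comes to 2.07 Å; it is 2.03 Å at the start and 2.14 Å at the end. At the start Rh6-N3 is 2.08 Å, at the saddle point 2.07 Å, at the end 2.06 Å. At the saddle point the angle N3-Rh6-C4 is 78°, at the end 79°. At the transition state the angle O5-Rh6-C4 comes to 100°.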